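`CC/[N:9]=[C:8](\C)[O:3][C:4](=O)C(F)F`

As drawn, an ethyl group sits on N9 and a methyl group on C8 in `CC/[N:9]=[C:8](\C)[O:3][C:4](=O)C(F)F>>CC[N:9]([C:8](C)=[O:3])[C:4](=O)C(F)F`. The step drawn here, read from left to right, is a Mumm rearrangement. The left-hand molecule is an open-chain isoimide. Its C8 carries the methyl group, a double bond to N9 and a single bond to O3. O3 is also bonded to C4, the carbon of a carbonyl group, and C4 bears a difluoromethyl group. The right-hand molecule is an open-chain imide, an isomer of the left-hand one. In it, N9 is bonded to three carbons: C8 of an acetyl group, C4 of a difluoroacetyl group and the methylene carbon of the ethyl group. N9-C4 is the new bond on the product side, and O3-C4 is lost. C4 passes from O3 to N9, and these two atoms share C8 as their neighbour in the left-hand molecule. C8-O3 rises to a double bond, the carbonyl of the acetyl group. C8-N9 drops to a single bond. At C4, the right-hand molecule has N9 in the place of O3, beside the carbonyl oxygen and the difluoromethyl carbon.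

Reaction energies are differences between the reactant and the product, each at its lowest located minimum; all energies are electronic energies in the gas phase; the two levels differ in how the energy is computed, not in the structures: the geometries are those of B3LYP-D3(BJ)/def2-SVP. This step's reaction energy is -22.6 kcal/mol at B3LYP-D3(BJ)/def2-SVP and -19.9 kcal/mol at ωB97M-V/def2-TZVP: a shift of +2.7 kcal/mol. For this class (155 counted steps), the shift has its median at +2.3 kcal/mol; +1.5 kcal/mol to +3.1 kcal/mol holds eight of ten; this step is among those counted and lies inside that span. For a further step in this class, the estimate of the reaction energy at ωB97M-V/def2-TZVP is the value at B3LYP-D3(BJ)/def2-SVP plus 2.3 kcal/mol, with a margin of 0.8 kcal/mol, that span's farthest reach from its median; such a margin covers the move from one level to the other and says nothing of the error left at the second. Worked on this step, -22.6 kcal/mol plus 2.3 kcal/mol makes -20.3 kcal/mol, where ωB97M-V/def2-TZVP gives -19.9 kcal/mol; the two values lie 0.4 kcal/mol apart, inside the margin; if the 2.3 kcal/mol is left out, the gap comes to 2.7 kcal/mol.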